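`C[c:3]1o[c:2](N)[c:6](C)[cH:8]1`

Which bonds among C2, C3, C6 and C8 have to be made and broken in `C[c:3]1o[c:2](N)[c:6](C)[cH:8]1>>C[C:3]12O[C:2]1(N)[C:6](C)=[CH:8]2`?

A carbon-carbon bond forms, an aromatic carbon-carbon bond becomes a double bond, two aromatic carbon-carbon bonds become single bonds and two aromatic carbon-oxygen bonds become single bonds: this pattern the step shares with the other members of its class, steps that start from one molecule, all from a public data set, all recomputed at one level. The class takes in which changing bonds share an atom and leaves out all else in a structure; in size the members go up to 10 non-hydrogen atoms.

C2-C3 has to be made, and no bond among these four atoms breaks. The reactant `C[c:3]1[cH:8][c:6](C)[c:2](N)o1` is a furan, a five-membered ring of one oxygen and four carbons. Oxygen is bonded to C2 and C3, and the carbon chain of the ring runs from C2 through C6 and C8 to C3. C2 bears an amino group, C3 and C6 each bear a methyl group, and C8 bears a hydrogen. In the alternating drawing of the ring, C2-C6 and C3-C8 are the double bonds, and C6-C8 is the single bond. The new bond C2-C3 closes across the ring, joining the two carbons that flank the oxygen. C2-C6 drops to a single bond, C3-C8 drops to a single bond, and C6-C8 rises to a double bond. The product `C[C:6]1=[CH:8][C:3]2(C)O[C:2]12N` is an isomer of the reactant with two fused rings: a three-membered ring of oxygen and two carbons shares one edge with a four-membered carbon ring. C2 now bears oxygen, nitrogen, C3 and C6 as its four neighbours, and C3 bears oxygen, a methyl carbon, C2 and C8. C6 keeps its methyl group and C8 its hydrogen on the new double bond.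

B3LYP-D3(BJ)/def2-SVP for energies, geometries and harmonic frequencies alike, an ideal gas at 298.15 K and 1 atm; in this class one molecule passes through the saddle point, and barriers count from the minimum at the reactant end of the path. The Gibbs free energy of activation is the electronic barrier plus the changes in zero-point energy and thermal enthalpy, plus the entropy term, which is minus the temperature times the change in entropy. The electronic barrier of this step, 90.6 kcal/mol, becomes 88.3 kcal/mol in free energy: the correction amounts to -2.3 kcal/mol. Four in five of 57 counted steps of the class show a correction from -3.5 kcal/mol to -1.8 kcal/mol, median -2.7 kcal/mol; this step's correction lies inside that range. A margin of 0.9 kcal/mol around the electronic barrier less 2.7 kcal/mol took in at least four in five of these steps: keep it for a further step. Applied here the rule yields 87.9 kcal/mol, the calculation 88.3 kcal/mol; that leaves 0.4 kcal/mol, which is inside the margin.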